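The bonds to be made and broken in `O=C(C(F)(F)F)[c:3]1nc[cH:5][n:1][n:7]1.CC(C)C[C:4]#[CH:9]>>CC(C)C[c:4]1[c:3](C(=O)C(F)(F)F)nc[cH:5][cH:9]1.[N:1]#[N:7]` are C3-C4 and C5-C9, which form, and C3-N7 and N1-C5, which break. The step drawn here, read from left to right, is a Diels-Alder reaction of a triazine or pyridazine with an alkyne in which dinitrogen leaves in the same kinetic step. From the saddle point the path followed at this level leads down to the aromatic ring and dinitrogen and passes the bicyclic adduct's geometry without stopping at a minimum. The triazine `O=C([c:3]1nc[cH:5][n:1][n:7]1)C(F)(F)F` is a six-membered ring of three nitrogen and three carbon atoms. N1 and N7 are its two adjacent nitrogens, with C3 bonded to N7 and C5 bonded to N1. The third nitrogen stands next to C3, and an unlabelled ring carbon with its hydrogen links that nitrogen to C5, which places C3 and C5 opposite each other across the ring. C3 bears a trifluoroacetyl group, attached through its carbonyl carbon, and C5 bears a hydrogen. The alkyne `[CH:9]#[C:4]CC(C)C` is terminal, with a triple bond between C4 and C9: C9 bears a hydrogen and C4 an isobutyl group. C3-C4 joins the ring carbon bearing the acyl group to the alkyne carbon bearing the isobutyl group, and C5-C9 joins the two carbons that bear hydrogen. N1 and N7 end up as dinitrogen, `[N:1]#[N:7]`, where N7-N1 is a triple bond. The new ring, in `CC(C)C[c:4]1[cH:9][cH:5]cn[c:3]1C(=O)C(F)(F)F`, is a pyridine, and C4-C9 is one of its ring bonds. In it C3 bears the trifluoroacetyl group and stands next to the ring nitrogen, C4 bears the isobutyl group, and C5 and C9 bear one hydrogen each. Both barriers are electronic energies in the gas phase, counted from the separated molecules, on geometries from B3LYP-D3(BJ)/def2-SVP. This step's barrier reads 13.9 kcal/mol at B3LYP-D3(BJ)/def2-SVP and 17.7 kcal/mol at B3LYP-D3(BJ)/def2-TZVP, a move by +3.8 kcal/mol. The moves of 296 steps computed alike in its class have the median +3.5 kcal/mol; eight of ten are found in the span from +2.7 kcal/mol to +5.0 kcal/mol: this step lies inside that span. For a next step computed alike, put the B3LYP-D3(BJ)/def2-TZVP barrier at the B3LYP-D3(BJ)/def2-SVP barrier plus the class's median, allowance 1.5 kcal/mol: no fewer than eight of ten counted steps lay within the allowance. By themselves this step's two barriers differ by 3.8 kcal/mol; counting the median in, the sum is 17.4 kcal/mol, the distance 0.3 kcal/mol: within the allowance. The 296 steps counted do not include this step.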